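Where on its path does the saddle point of `O=[C:10]1[O:9][C@@H:3]2[CH:11]=[CH:8][C@@:4]1(F)[CH:5]=[C:1]2C(F)F>>O=[C:10]=[O:9].FC(F)[c:1]1[cH:3][cH:11][cH:8][c:4](F)[cH:5]1` lie, and what place does that give it among the steps of its class?

Two bonds have to break, C4-C10 and C3-O9, and no bond has to be made. C4-C10 joins two carbon atoms, and C3-O9 joins a carbon atom to an oxygen atom. Both bonds belong to the reactant `O=C1O[C@@H]2C=C[C@@]1(F)C=C2C(F)F`, and their loss gives carbon dioxide `O=C=O` and the fluorinated arene `Fc1cccc(C(F)F)c1`.

The step drawn here, read from left to right, is a retro-Diels-Alder loss of carbon dioxide from the bicyclic adduct of a 2-pyrone and an alkyne.

In the reactant, C3 and C4 are the two bridgeheads, and three bridges of two atoms each connect them. One bridge is the ester group: C3 is bonded to O9, O9 to C10, and C10 to C4, with the carbonyl oxygen on C10. The second bridge is the alkene unit of C11 and C8, and the third is the alkene unit of C1 and C5. Any two of these bridges close a six-membered ring with the bridgeheads.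

The two breaking bonds end at differently substituted carbon atoms. C4 carries no hydrogen: its four neighbours are C10, C8, C5 and a fluorine atom. C3 has O9, C11, C1 and one hydrogen atom as its neighbours. C1, next to C3, bears the difluoromethyl group, while C5, C8 and C11 each bear one hydrogen atom. C5 is bonded to both C1 and C4, so it stands between the two carbon atoms that bear the fluorine-containing substituents.

With C4-C10 and C3-O9 broken, C10 and O9 leave along with the carbonyl oxygen, and O9-C10 rises to a double bond. The six carbon atoms C1, C3, C11, C8, C4 and C5 remain as the benzene ring of the product. In that ring, C4-C8, C4-C5, C11-C3 and C3-C1 gain double-bond character. C8-C11 and C5-C1, drawn double in the reactant, take their place in the ring with reduced double-bond character. The fluorine atom stays on C4, the difluoromethyl group stays on C1, and C3 keeps its hydrogen atom.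

At B3LYP-D3(BJ)/def2-SVP in the gas phase: electronic energies, counted from the minimum at the reactant end of the path; a bond's progress is the share made of its change in Wiberg bond order between the path's two ends. 13.6 kcal/mol is the barrier, -57.3 kcal/mol the reaction energy. At the saddle point C4-C10 measures 1.79 Å (bond order 0.59) and C3-O9 measures 1.88 Å (bond order 0.48). There the two breaking bonds have come 39% of their way on the mean; in its class, 372 steps computed alike, the median is 39% and eight of ten lie between 36% and 41%: this step lies inside that span. Halved at the median of their reaction energies, -53.4 kcal/mol, these steps show a median of 39% at the saddle points of the more downhill half and of 39% in the other half: within a point of each other: in this class the two halves do not part; this step is of the more downhill half. The 167 classes computed alike, cut in three by their median reaction energies: in the most downhill third (-107.9 kcal/mol to -35.0 kcal/mol) the classes' saddle points lie at a median of 26%, in the middle third at 39%, in the third at the uphill end (-7.8 kcal/mol to +38.4 kcal/mol) at 51%; this step's class, at -53.4 kcal/mol, is of the first third; for related steps textbooks know this direction, the more downhill the earlier the saddle point, as the Hammond postulate. Over the steps of this step's class the bond in C4-C10's place is the further along at the saddle point in 0 of every 100, the one in C3-O9's place in 83; in 17 the two are level or no call can be made; for this step no call can be made. Within 3 points of the median of this step's class: there lie eight of ten or more of its steps, and so much a next step of the class has to allow for.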